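What can be read off the drawings before any energy is asked for? The diene `[CH2:7]=[CH:4]/[CH:6]=[CH:3]\C#N` carries a cyano group on C3, one of its two reacting ends, while its other end, C7, is a plain methylene. The alkene `N#C/[CH:1]=[CH:8]/Cl` carries a cyano group on C1 and a chlorine on C8. C7-C1 forms and C3-C8 forms, so a six-membered ring closes. C7-C4, C6-C3 and C1-C8 each drop to a single bond, and C4-C6 rises to a double bond. In the product `N#C[C@H:3]1[CH:6]=[CH:4][CH2:7][C@H:1](C#N)[C@H:8]1Cl` the chlorine-bearing C8 sits between the two carbons that hold the cyano groups.

How high should the climb be? The forecaster reasoned that the cyano group on the alkene would help the addition, but that the cyano group on the diene would work against it. It reasoned that the chlorine would stand at the carbon that must bond to the substituted diene end, and it expected a barrier above that of a well-paired diene and alkene. For the reaction energy the forecaster expected a strong release from trading pi bonds for sigma bonds, trimmed by the conjugation that both partners would give up.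

Before a number means anything, its convention has to be known: unless something else is named, an energy here is an electronic energy at ωB97M-V/def2-TZVP on geometries from B3LYP-D3(BJ)/def2-SVP in the gas phase, and a barrier is counted from the separated molecules. On that footing the saddle point, an endo ring of six reacting atoms, stands at a barrier of 26.3 kcal/mol in electronic energy above the separated molecules at ωB97M-V/def2-TZVP//B3LYP-D3(BJ)/def2-SVP in the gas phase. The blind forecast of 24.0 kcal/mol for the barrier in electronic energy above the separated molecules at ωB97M-V/def2-TZVP//B3LYP-D3(BJ)/def2-SVP in the gas phase lies 2.3 kcal/mol under the calculated value. As to the energy of the ring once closed, the blind forecast of -36.0 kcal/mol for the reaction energy in electronic energy between the separate, relaxed molecules of the two sides at ωB97M-V/def2-TZVP//B3LYP-D3(BJ)/def2-SVP in the gas phase lies 6.7 kcal/mol over the calculated value.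

From where else can the count start? The two partners can form a complex, and from there the calculation has a barrier of 28.2 kcal/mol in electronic energy above the complex of the two partners at ωB97M-V/def2-TZVP//B3LYP-D3(BJ)/def2-SVP in the gas phase. What does the geometry's own level say about the distance between the two zeros? There, counted from the complex of the two partners the barrier in electronic energy at B3LYP-D3(BJ)/def2-SVP in the gas phase is 3.5 kcal/mol higher than counted from the separated molecules. Keep basis-set superposition in mind: with a double-zeta basis, partners that sit close use each other's basis functions, so the complex and the saddle point both come out a few kcal/mol too low relative to the separated molecules.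

What happens to the number when the structures stay fixed and the level changes? The answer is that keeping the structures of the saddle point and of the minima on both sides as B3LYP-D3(BJ)/def2-SVP gave them, the barrier in electronic energy above the separated molecules in the gas phase is 20.1 kcal/mol at B3LYP-D3(BJ)/def2-SVP, 23.0 kcal/mol at M06-2X/6-311+G(d,p), 18.3 kcal/mol at PBE0-D3(BJ)/def2-SVP, 28.5 kcal/mol at ωB97X-D/def2-TZVP and 26.3 kcal/mol at ωB97M-V/def2-TZVP. Does a surrounding medium matter? For the polar case, going from the gas phase to the SMD (solvation model based on density) continuum model of acetonitrile at B3LYP-D3(BJ)/def2-SVP, in electronic energy, moves the barrier, counted from the separated molecules, by 0.1 kcal/mol, which counts as about the same. For the other solvent, going from the gas phase to the SMD (solvation model based on density) continuum model of toluene at B3LYP-D3(BJ)/def2-SVP, in electronic energy, moves the barrier, counted from the separated molecules, by 0.7 kcal/mol, which counts as about the same.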